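Question: which bonds change in this step of an amino acid, between which atoms, and how high is its barrier? On the reacting atoms of `N[CH:5]([C:3](=O)O)[CH2:4]O>>N/[CH:5]=[CH:4]/O.O=[CH:3]O`, C5 bears an amino group and one hydrogen, C3 is the carbon of a carboxylic acid group with its carbonyl oxygen and hydroxyl group, and C4 bears a hydroxyl group and two hydrogens, one of them H4. In this step, as in every member of its class, a carbon-hydrogen bond forms, a carbon-carbon bond breaks, a carbon-hydrogen bond breaks and a carbon-carbon single bond becomes a double bond; the members are steps that start from one molecule, all from two public data sets and recomputed here. In the steps of one class the same bonds change and the same ones share an atom; the members have at most 10 non-hydrogen atoms. The reactant is a chain of three carbons, with C5 bonded to both C3 and C4 by single bonds. C4-H4 breaks and C3-H4 forms, which puts H4 on C3. C5-C3 breaks in the same step, which parts the carboxylic acid group from C5. At the saddle point, C3, H4, C4 and C5 are the four atoms of the ring of reacting atoms. Two molecules result. One is `N/[CH:5]=[CH:4]/O`: C5-C4 rises to a double bond, and each of its carbons now bears one hydrogen, C5 with the amino group and C4 with the hydroxyl group. The other is `O=[CH:3]O`, formic acid, in which C3 bears the former H4, the carbonyl oxygen and the hydroxyl group. In this class one molecule passes through the saddle point; its barriers here are measured from the minimum at the reactant end of the path, at B3LYP-D3(BJ)/def2-SVP, gas phase, on that level's own geometries and harmonic frequencies. No vibration is ever at rest; what all of them keep at absolute zero is the zero-point energy, and its change enters the barrier. This step's barrier is 78.4 kcal/mol in electronic energy and 74.2 kcal/mol with zero-point energy: a correction of -4.2 kcal/mol. Among 270 steps of this class the correction runs from -5.7 kcal/mol to -2.9 kcal/mol in four cases of five, with -3.7 kcal/mol as its median; the step told here lies inside that range. Taking 3.7 kcal/mol off the electronic barrier of each of these steps gave the one with zero-point energy to within 2.0 kcal/mol in at least four cases in five: the margin to keep. On this step the rule predicts 74.7 kcal/mol, the calculation finds 74.2 kcal/mol, 0.5 kcal/mol away, inside the margin.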